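Which bonds are made and broken in `C#C/C=[N:7]\C=[CH2:3]>>[H]/[C-:3]=C/[NH+:7]=C\C#C`? N7-H3 forms and C3-H3 breaks. A class here gathers steps in which the same bonds change; in this step a hydrogen-nitrogen bond forms and a carbon-hydrogen bond breaks; its fellow members are steps that start from one molecule, from two public data sets, recomputed here. For the class it counts which bonds change and which of them share an atom, nothing else in the molecule; no member has more than 9 non-hydrogen atoms.

What is the reactant? It is one open chain of six heavy atoms with no ring, and it carries no formal charge on any atom. One end of the chain is an ethynyl group, a carbon-carbon triple bond with a single hydrogen on its terminal carbon. The other carbon of that triple bond is attached to a methine carbon, and this methine carbon is doubly bonded to N7. N7 is singly bonded to a vinyl group, and the terminal carbon of that vinyl group is C3.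

What stands at the two reacting atoms? N7 has two neighbours, the methine carbon and the inner vinyl carbon, and bears no hydrogen. C3 is a methylene end: it bears two hydrogens, H3 and one other, and is doubly bonded to the inner vinyl carbon. That carbon carries one hydrogen of its own, and it is the one atom between C3 and N7.

What is new in `[H]/[C-:3]=C/[NH+:7]=C\C#C`? N7 now bears the former H3 and a formal positive charge, and C3 bears one hydrogen and a formal negative charge.

Barriers from the minimum at the reactant end of the path, in electronic energy, in the gas phase, on geometries optimised at B3LYP-D3(BJ)/def2-SVP. At M06-2X/def2-TZVP this step's barrier is 70.6 kcal/mol, at ωB97M-V/def2-TZVP 70.3 kcal/mol: a move by -0.3 kcal/mol. That move has a median of -1.2 kcal/mol in its class (223 steps computed alike) and runs from -2.5 kcal/mol to 0.0 kcal/mol in eight of ten: this step lies inside that span. A median move of -1.2 kcal/mol is less than the scatter around it: the allowance counts for more than the median; what carries over to a next step computed alike is the barrier at M06-2X/def2-TZVP plus the class's median, with an allowance of 1.3 kcal/mol, as an estimate of the barrier at ωB97M-V/def2-TZVP: eight of ten or more of the counted steps lay inside. If nothing is added, this step's barrier at M06-2X/def2-TZVP is 0.3 kcal/mol off the one at ωB97M-V/def2-TZVP; adding the median gives 69.4 kcal/mol and leaves 0.9 kcal/mol: within the allowance; for this one step adding the median widens the miss. The 223 steps counted include this step.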